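The bonds to make and break come straight off the drawing: `C[C:5]#[N+:7][CH2-:3].CC(C)N(C)[C:8]#[N:6]>>CC(C)N(C)[C:8]1=[N:6][CH2:3][N:7]=[C:5]1C`. C5-C8 forms, and C3-N6 forms. No bond breaks outright. C8-N6 is a triple bond in the cyano group of `CC(C)N(C)[C:8]#[N:6]` and a double bond in the product, and C5-N7 likewise drops from a triple bond to a double bond. C3-N7 is drawn single on both sides of the arrow. In `[CH2-:3][N+:7]#[C:5]C`, C3 is the methylene end with the formal negative charge, N7 has the formal positive charge, and C5 carries a methyl group. C8 carries the amine nitrogen with its methyl and isopropyl groups. The product `C[C:5]1=[N:7][CH2:3][N:6]=[C:8]1N(C)C(C)C` contains a ring of five atoms. Going round that ring, the atoms run C5, C8, N6, C3, N7 and back to C5.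

The step drawn here, read from left to right, is a 1,3-dipolar cycloaddition of a nitrile ylide to a nitrile.

As a synthetic chemist, I want one figure for the climb to the saddle point, yet one saddle point can be quoted in several ways. How high is the climb? How far does the figure move when the same structures go to another level?

The level is ωB97M-V/def2-TZVP//B3LYP-D3(BJ)/def2-SVP in the gas phase and the energies are given in electronic energy, unless something else is named; a barrier is counted from the separated molecules. The calculation finds a barrier of 8.5 kcal/mol in electronic energy above the separated molecules at ωB97M-V/def2-TZVP//B3LYP-D3(BJ)/def2-SVP in the gas phase for this step.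

Now the other levels. The barrier in electronic energy above the separated molecules in the gas phase, always with the saddle point and the minima on both sides as optimised at B3LYP-D3(BJ)/def2-SVP, comes to 6.3 kcal/mol at B3LYP-D3(BJ)/def2-SVP, 10.9 kcal/mol at B3LYP/6-31G(d), 5.4 kcal/mol at PBE0-D3(BJ)/def2-SVP, 10.6 kcal/mol at ωB97X-D/def2-TZVP and 8.5 kcal/mol at ωB97M-V/def2-TZVP. Next I read them one at a time against the level that supplied the structures. For the first comparison, in electronic energy in the gas phase, the change from B3LYP-D3(BJ)/def2-SVP to B3LYP/6-31G(d)//B3LYP-D3(BJ)/def2-SVP raises the barrier, counted from the separated molecules, by 4.6 kcal/mol. For the second, in electronic energy in the gas phase, the change from B3LYP-D3(BJ)/def2-SVP to PBE0-D3(BJ)/def2-SVP//B3LYP-D3(BJ)/def2-SVP moves the barrier, counted from the separated molecules, by 0.9 kcal/mol, which counts as about the same. For the third, in electronic energy in the gas phase, the change from B3LYP-D3(BJ)/def2-SVP to ωB97X-D/def2-TZVP//B3LYP-D3(BJ)/def2-SVP raises the barrier, counted from the separated molecules, by 4.3 kcal/mol.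

Where does the step lead? The step shows a reaction energy of -59.3 kcal/mol in electronic energy between the minima at the two ends of the path at B3LYP-D3(BJ)/def2-SVP in the gas phase. The step has a reaction energy of -63.8 kcal/mol in electronic energy between the minima at the two ends of the path at ωB97M-V/def2-TZVP//B3LYP-D3(BJ)/def2-SVP in the gas phase.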